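Note to self: sort out what "the barrier" means for this step. Start with the drawing, `COC(OC)[C:9]#[N+:5][N-:2][C:7](C)=[O:1]>>COC(OC)[c:9]1[n:5][n:2][c:7](C)[o:1]1`. C9 carries the dimethoxymethyl group and is triple-bonded to N5, which bears the formal plus charge. Next along the chain comes N2 with the formal minus charge, joined to C7. C7 carries a methyl group and the carbonyl oxygen O1. On the right, the product has a five-membered ring. C9-O1 is the new bond, and it closes the ring. N2-C7 rises to a double bond, C9-N5 drops to a double bond, and C7-O1 drops to a single bond.

As drawn, from left to right, this step is a ring closure of an N-acyl nitrile imine to a 1,3,4-oxadiazole.

How high is the saddle point between these two ends? Is that one number or several, and from which point is it counted?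

The convention for these notes: unless something else is named, an energy here is an electronic energy at ωB97M-V/def2-TZVP on geometries from B3LYP-D3(BJ)/def2-SVP in the gas phase, and a barrier is counted from the reactant at its lowest located minimum. On that footing the calculation finds a barrier of 5.1 kcal/mol in electronic energy above the reactant at its lowest located minimum at ωB97M-V/def2-TZVP//B3LYP-D3(BJ)/def2-SVP in the gas phase.

Now go through the kinds of energy in turn, starting from that bare electronic value. With the zero-point term included, the step has a barrier of 4.8 kcal/mol in electronic energy with zero-point energy above the reactant at its lowest located minimum at ωB97M-V/def2-TZVP//B3LYP-D3(BJ)/def2-SVP in the gas phase. Enthalpy is the next rung, and there the saddle point stands at a barrier of 4.2 kcal/mol in enthalpy above the reactant at its lowest located minimum at ωB97M-V/def2-TZVP//B3LYP-D3(BJ)/def2-SVP in the gas phase. Free energy comes after that, with the harmonic treatment giving a barrier of 6.1 kcal/mol in free energy (harmonic, 1 atm) above the reactant at its lowest located minimum at ωB97M-V/def2-TZVP//B3LYP-D3(BJ)/def2-SVP in the gas phase.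

What about the low modes? Treated after Grimme, they give a barrier of 5.6 kcal/mol in free energy (low modes after Grimme, 1 atm) above the reactant at its lowest located minimum at ωB97M-V/def2-TZVP//B3LYP-D3(BJ)/def2-SVP in the gas phase. Seen as a shift on the geometry method alone, going from electronic energy to free energy (low modes after Grimme, 1 atm) at B3LYP-D3(BJ)/def2-SVP in the gas phase moves the barrier, counted from the reactant at its lowest located minimum, by 0.5 kcal/mol, which counts as about the same.

Then the standard state, which is the reference concentration of a dissolved species at which its free energy is quoted. Changing to that reference, the harmonic treatment gives a barrier of 6.1 kcal/mol in free energy (harmonic, 1 M) above the reactant at its lowest located minimum at ωB97M-V/def2-TZVP//B3LYP-D3(BJ)/def2-SVP in the gas phase. The Grimme treatment of the low modes gives a barrier of 5.6 kcal/mol in free energy (low modes after Grimme, 1 M) above the reactant at its lowest located minimum at ωB97M-V/def2-TZVP//B3LYP-D3(BJ)/def2-SVP in the gas phase.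

Next, the starting point of the count. The drawing has one molecule on the left, and that molecule is the whole reactant side. The minimum at the reactant end of the path is a starting point of its own, and from there the calculation has a barrier of 5.1 kcal/mol in electronic energy above the minimum at the reactant end of the path at ωB97M-V/def2-TZVP//B3LYP-D3(BJ)/def2-SVP in the gas phase.

Last, where the step leads, which is the ring on the right of the drawing. The step shows a reaction energy of -42.3 kcal/mol in electronic energy between the minima at the two ends of the path at ωB97M-V/def2-TZVP//B3LYP-D3(BJ)/def2-SVP in the gas phase. It also shows a reaction energy of -34.0 kcal/mol in electronic energy between the minima at the two ends of the path at B3LYP-D3(BJ)/def2-SVP in the gas phase.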